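Let us start with the bonds. In `Clc1cccc([C@@H:3]2[CH:8]=[CH:9][CH2:4][N:7]=[N:5]2)c1` two bonds break: C3-N5 breaks, and C4-N7 breaks. Those are the two links that tie the nitrogen pair into the six-membered ring. Around them the drawn structures shift as well. C3-C8 rises to a double bond, C9-C4 rises to a double bond, and the ring alkene C8-C9 drops to a single bond. Between the nitrogens, the double bond N7-N5 rises to a triple bond. What leaves the board is `N#N`, and what stays is the open chain `[CH2:4]=[CH:9]/[CH:8]=[CH:3]\c1cccc(Cl)c1`, with the chlorophenyl group still on C3 and a methylene end at C4.

We note that the two ends are different as drawn. C3 carries the aryl ring and one hydrogen; C4 is a plain methylene. Nothing else in the molecule is touched: the chlorine and its ring are the same on both sides of the arrow.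

Now we need energies, and with them a convention: barriers are counted from the reactant at its lowest located minimum; unless something else is named they are given in electronic energy, in the gas phase, at B3LYP-D3(BJ)/def2-SVP. The saddle point and the minima on both sides were optimised there, and every other level we write up is a single point on those same structures.

How high is the climb out of the ring, and where do the separated products lie? At the geometry's own level we have a barrier of 8.6 kcal/mol in electronic energy above the reactant at its lowest located minimum at B3LYP-D3(BJ)/def2-SVP in the gas phase. For the other side of the arrow the calculation finds a reaction energy of -34.8 kcal/mol in electronic energy between the separate, relaxed molecules of the two sides at B3LYP-D3(BJ)/def2-SVP in the gas phase.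

What happens to the first number when we keep the geometries and change the level? We take the neighbour by name to begin with. It yields a barrier of 7.9 kcal/mol in electronic energy above the reactant at its lowest located minimum at B3LYP-D3(BJ)/6-31G(d)//B3LYP-D3(BJ)/def2-SVP in the gas phase, and going from B3LYP-D3(BJ)/def2-SVP to B3LYP-D3(BJ)/6-31G(d)//B3LYP-D3(BJ)/def2-SVP, in electronic energy in the gas phase, moves the barrier, counted from the reactant at its lowest located minimum, by 0.7 kcal/mol, which counts as about the same.

Next on the board is the second name with that same basis set. Here we write a barrier of 12.1 kcal/mol in electronic energy above the reactant at its lowest located minimum at M06-2X/6-31G(d)//B3LYP-D3(BJ)/def2-SVP in the gas phase. Against our starting line, going from B3LYP-D3(BJ)/def2-SVP to M06-2X/6-31G(d)//B3LYP-D3(BJ)/def2-SVP, in electronic energy in the gas phase, raises the barrier, counted from the reactant at its lowest located minimum, by 3.5 kcal/mol. The products come with a reaction energy of -33.9 kcal/mol in electronic energy between the separate, relaxed molecules of the two sides at M06-2X/6-31G(d)//B3LYP-D3(BJ)/def2-SVP in the gas phase.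

Then the third name, which we have with two basis sets. With the basis of the geometry we get a barrier of 14.8 kcal/mol in electronic energy above the reactant at its lowest located minimum at ωB97X-D/def2-SVP//B3LYP-D3(BJ)/def2-SVP in the gas phase, and going from B3LYP-D3(BJ)/def2-SVP to ωB97X-D/def2-SVP//B3LYP-D3(BJ)/def2-SVP, in electronic energy in the gas phase, raises the barrier, counted from the reactant at its lowest located minimum, by 6.1 kcal/mol. Its products stand at a reaction energy of -31.7 kcal/mol in electronic energy between the separate, relaxed molecules of the two sides at ωB97X-D/def2-SVP//B3LYP-D3(BJ)/def2-SVP in the gas phase.

And with the other basis set? We enter a barrier of 13.4 kcal/mol in electronic energy above the reactant at its lowest located minimum at ωB97X-D/def2-TZVP//B3LYP-D3(BJ)/def2-SVP in the gas phase, together with a reaction energy of -38.0 kcal/mol in electronic energy between the separate, relaxed molecules of the two sides at ωB97X-D/def2-TZVP//B3LYP-D3(BJ)/def2-SVP in the gas phase. For the final entry in the column of shifts, going from B3LYP-D3(BJ)/def2-SVP to ωB97X-D/def2-TZVP//B3LYP-D3(BJ)/def2-SVP, in electronic energy in the gas phase, raises the barrier, counted from the reactant at its lowest located minimum, by 4.7 kcal/mol.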